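Notes to self on this fork. In `O=[C:6]=[C:1](F)F` two fluorines sit on C1, and C1 is double-bonded to C6, the carbon that carries the oxygen. In `Cl[C:5]#[CH:8]` a chlorine sits on C5 and a hydrogen on C8, with a triple bond between those two carbons. The two molecules can join in two ways, and each way has its own name.

The substituted carbon to carbonyl carbon path is drawn `O=[C:6]=[C:1](F)F.Cl[C:5]#[CH:8]>>O=[C:6]1[C:1](F)(F)[CH:8]=[C:5]1Cl`. Here C1-C8 forms and C6-C5 forms, and the product is `O=C1C(Cl)=CC1(F)F`. The unsubstituted carbon to carbonyl carbon path is drawn `O=[C:6]=[C:1](F)F.Cl[C:5]#[CH:8]>>O=[C:6]1[C:1](F)(F)[C:5](Cl)=[CH:8]1`. Here C1-C5 forms and C6-C8 forms, and the product is `O=[C:6]1[CH:8]=[C:5](Cl)[C:1]1(F)F`. Each product is a four-membered ring with the oxygen outside it. On the substituted path the chlorine ends up beside C6, on the other beside C1. C1-C6 drops to a single bond and C5-C8 to a double bond on both paths.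

What would one guess from the structures alone? The forecaster reasoned that C6 would be the strongly electrophilic site, with the two fluorines on C1 making it more so. The alkyne should supply the electrons. Its more nucleophilic end should reach for C6, and positive character should build on the other alkyne carbon. That carbon would then close onto C1. The forecaster judged that the lone pairs of the chlorine would stabilise positive character on C5. C8 should then be the exposed, electron-rich end that attacks C6. The forecaster expected that the unsubstituted carbon to carbonyl carbon path would have the lower barrier. The forecaster reasoned that the chlorine's donation would be modest and would limit the gap between the two barriers.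

The level is ωB97M-V/def2-TZVP//B3LYP-D3(BJ)/def2-SVP in the gas phase and the energies are given in electronic energy, unless something else is named; a barrier is counted from the separated molecules. The blind forecast that the unsubstituted carbon to carbonyl carbon path would have the lower barrier holds: the barrier in electronic energy above the separated molecules at ωB97M-V/def2-TZVP//B3LYP-D3(BJ)/def2-SVP in the gas phase on the substituted carbon to carbonyl carbon path, 12.6 kcal/mol, is higher than that on the unsubstituted carbon to carbonyl carbon path, 10.9 kcal/mol. As for the size of the gap, the blind forecast of 3.0 kcal/mol for the gap by which the unsubstituted carbon to carbonyl carbon path would lie below the other, both barriers taken in electronic energy above the separated molecules at ωB97M-V/def2-TZVP//B3LYP-D3(BJ)/def2-SVP in the gas phase, came out 1.3 kcal/mol too large, which counts as a hit. Side by side, the barrier in electronic energy above the separated molecules at ωB97M-V/def2-TZVP//B3LYP-D3(BJ)/def2-SVP in the gas phase of the unsubstituted carbon to carbonyl carbon path lies 1.7 kcal/mol below that of the substituted carbon to carbonyl carbon path. The unsubstituted carbon to carbonyl carbon path is favoured over the substituted carbon to carbonyl carbon path, of the paths computed.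

Now the two saddle points. The bond orders are of Wiberg's kind, in the IAO basis and the charges are IAO charges, at B3LYP-D3(BJ)/def2-SVP. The transition state is early in both paths. How far have the new bonds come? Take the substituted carbon to carbonyl carbon path: C6-C5 stands at 34% of its change in bond order at the transition state of the substituted carbon to carbonyl carbon path, and C1-C8 stands at 11% of its change in bond order. At the transition state of the substituted carbon to carbonyl carbon path, C6-C5 is further along than C1-C8. On the other path the pair of new bonds is C1-C5 and C6-C8. C6-C8 stands at 35% of its change in bond order at the transition state of the unsubstituted carbon to carbonyl carbon path, and C1-C5 stands at 8% of its change in bond order. At the transition state of the unsubstituted carbon to carbonyl carbon path, C1-C5 is less advanced than C6-C8.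

Next, the charges on the ketene carbons. The two paths are about the same in the charge on C1 and the charge on C6, all at the transition state. The alkyne carbons are where the two paths differ. On one path they carry -0.06 e on C5 at the transition state of the substituted carbon to carbonyl carbon path and -0.15 e on C8. On the other they carry -0.20 e on C8 at the transition state of the unsubstituted carbon to carbonyl carbon path and -0.04 e on C5.

Then the two products: the reaction energy in electronic energy between the separate, relaxed molecules of the two sides at ωB97M-V/def2-TZVP//B3LYP-D3(BJ)/def2-SVP in the gas phase on the substituted carbon to carbonyl carbon path, -77.8 kcal/mol, and that on the unsubstituted carbon to carbonyl carbon path, -78.0 kcal/mol, are about the same. One last comparison of barriers: the barrier in electronic energy above the separated molecules at B3LYP-D3(BJ)/def2-SVP in the gas phase on the substituted carbon to carbonyl carbon path, 7.9 kcal/mol, is higher than that on the unsubstituted carbon to carbonyl carbon path, 5.3 kcal/mol.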